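`C=[C:9]([CH:5]=O)/[C:4](N)=[CH:6]\N`

Bonds to sort out here: C5-C6 has to form and C9-C5 has to break, in `C=[C:9]([CH:5]=O)/[C:4](N)=[CH:6]\N>>C=[C:9]=[C:4](N)[CH:6](N)[CH:5]=O`. The bonds that change in this step: a carbon-carbon bond forms, a carbon-carbon bond breaks, a carbon-carbon single bond becomes a double bond and a carbon-carbon double bond becomes a single bond; the members of its class, steps that start from one molecule, drawn from two public data sets and recomputed here, share this pattern. In the steps of one class the same bonds change and the same ones share an atom; the members have at most 10 non-hydrogen atoms.

Now the reactant, atom by atom. It's an open-chain diene with an aldehyde attached, and it has no ring. C9 has a double bond to the methylene end, a single bond to C4, and a single bond to C5, the carbonyl carbon of the formyl group. C4 has an amino group and its double bond to C6. C6 has a second amino group and one hydrogen, which puts an amino group on each carbon of that double bond. C5 has its carbonyl oxygen and one hydrogen.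

What has to happen: C5 swaps its carbon partner from C9 to C6, and C4 is the atom between those two. In the same step C4-C9 rises to a double bond and C4-C6 drops to a single bond. At the saddle point the reacting atoms C5, C6, C4 and C9 form a ring of four atoms.

The product is an isomer of the reactant and an allene, with C9 as the middle carbon and C4 as one end. C6 is now a saturated carbon, and the formyl group is new on it.

Both barriers count from the minimum at the reactant end of the path, at B3LYP-D3(BJ)/def2-SVP in the gas phase, with geometries and harmonic frequencies of that level; in this class one molecule passes through the saddle point. The zero-point energy is the vibrational energy left at absolute zero; the saddle point's share less the starting point's is added to the electronic barrier. For this step the calculation gives 62.2 kcal/mol in electronic energy and 59.9 kcal/mol with zero-point energy: its correction is -2.3 kcal/mol. Among 812 steps of this class the correction runs from -3.5 kcal/mol to -1.4 kcal/mol in four cases of five, with -2.6 kcal/mol as its median; the step told here lies inside that range. With 2.6 kcal/mol taken off, the electronic barrier met the barrier with zero-point energy within 1.2 kcal/mol in at least four of five counted steps; the same serves for a further step of the class. On this step the rule predicts 59.6 kcal/mol, the calculation finds 59.9 kcal/mol, 0.3 kcal/mol away, inside the margin.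

How often such an estimate holds was counted on some computed cases of the class; for further cases it may hold less often.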